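We write the reaction on the board and take our time over it: `n1c(Nc2cccc([C:1]#[CH:2])c2)c2c(cc1C(O)=O)scc2.[N+:5](=[N-:6])=[N:4]C1CCCCC1>>c1(Nc2cc(-[c:1]3[n:6][n:5][n:4]([cH:2]3)C3CCCCC3)ccc2)nc(cc2c1ccs2)C(O)=O`. The forecaster thought that both new bonds would form in a single step, with the azide as a three-atom part and the alkyne as a two-atom part. The forecaster had the structures, the bonds that change, the method and the questions, but no number. In kind, the step is a cycloaddition of an azide to a terminal alkyne that gives the 1,4-triazole.

Let us read the drawing before going on. The substrate carries its triple bond between C1 and C2. C1 is joined to an aryl ring, and C2 is the terminal carbon with its hydrogen. That aryl ring is tied through an amine bridge to a fused ring system bearing the carboxylic acid. In the cyclohexyl azide, N4 is joined to the cyclohexyl ring, N5 is the central nitrogen and N6 is the terminal nitrogen. C2-N4 is a new bond, and so is C1-N6. In the product C1, C2, N4, N5 and N6 make up one ring.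

Now back to the forecaster, who began with the cost of the barrier. The forecaster reasoned that this cost would lie mainly in distorting the two partners. The azide would have to bend from near linearity, and the alkyne would have to bend at both carbons. The forecaster judged that neither partner was strongly activated. It expected the aryl group to lower the barrier slightly through weak conjugation with the alkyne. The forecaster thought the acid and the fused ring core too distant to have much direct effect. The forecaster concluded with one figure for the barrier.

The forecaster then turned to the two forming bonds. The forecaster reasoned that the terminal nitrogen N6 would be easy to reach and would carry the larger orbital coefficient. It expected C1-N6 to be the shorter forming bond, even with the aryl group on C1. The forecaster argued that N4 would be less accessible and would have to rehybridise as its cyclohexyl group bent away. It expected C2-N4 to be the longer forming bond for that reason.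

Now we turn to the calculation. The source of both geometries and energies is OrbMol v2, a neural network potential. The potential imitates ωB97M-V/def2-TZVPD. Geometries and energies both include a correction from a small network trained on similar steps at the potential's target DFT level. On the board we note that energies are gas-phase electronic energy, measured from the separate molecules. Comparing the two sides of the reaction, we write down a -76.3 kcal/mol reaction energy between the isolated, relaxed molecules of both sides. How high is the climb between them? The computation gives a barrier of 19.0 kcal/mol. The blind guess of 19.0 kcal/mol for the barrier came out right to the printed digit. The barrier belongs to a single initial conformer.

Next we look at the bonds themselves. GFN2-xTB yielded charges and Wiberg bond orders. In the product we read C2-N4 measuring 1.35 Å at the product end and C1-N6 measuring 1.36 Å at the path's end. What do the same atoms look like at the saddle point? The two forming contacts there have C2-N4 with a bond order of 0.28 at the saddle and C1-N6 with a bond order of 0.25. Beside them stand C2-C1 with a bond order of 2.53, N4-N5 with a bond order of 1.46 and N5-N6 with a bond order of 2.10.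

We finish with the distances, taking the terminal carbon of the substrate as our opening case. The optimised saddle point has a C2-N4 separation of 2.09 Å. The guess of 2.23 Å for C2-N4 turned out 0.14 Å too long. Across the forming ring stands C1-N6 measuring 2.20 Å at the saddle. The forecast of 2.10 Å for C1-N6 turned out 0.10 Å too short.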